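I start with the groups around the amide bond. On the carbonyl side sits a methylene. On the nitrogen side sit a methyl and an aromatic ring. I find that arrangement in both drawings. Here is molecule A: `n1n([CH2:2][C:6]([N:3]([c:1]2cccc(Cl)c2Cl)[CH3:4])=[O:5])cc(-c2ccc(-n3c(C)ncc3)cc2)n1`. Here is molecule B: `c12c([nH]nc1-c1[nH]c3c(c1)n[c:12](cc3)[N:8]([CH3:9])[C:11](=[O:10])[CH2:7]C)cccc2`. The energies and geometries come from OrbMol v2, a neural network potential. I keep that in mind and go back to the atoms. Each carbonyl carbon carries an oxygen, a methylene and a nitrogen, and each nitrogen carries a methyl and a ring carbon. The step, each time, is a turn around the carbon-nitrogen bond of an N-aryl amide. That is the common part.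

Now the details at the axis. In molecule A, the methylene C2 is bonded to a nitrogen of a triazole ring. In molecule B, the methylene C7 is bonded to a methyl. In molecule A, C1 belongs to a benzene ring. The ring carbon beside C1 carries chlorine, and the next carbon carries a second chlorine. In molecule B, C12 belongs to a pyridine ring, with the ring nitrogen beside it. That ring is fused to a pyrrole ring, which carries an indazole. Far from the axis, the triazole of molecule A carries a benzene ring, and that ring carries a methylimidazole.

I walk molecule A first and follow the oxygen O5. The side of O5 of molecule A is held by C4 in the first minimum and by C1 in the second minimum. C6-N3 of molecule A reads 1.44 Å at the saddle point, against 1.36 Å in the first minimum and 1.37 Å in the second minimum. C2-C6 of molecule A turns as well on the way, and a turn about N3-C1 of molecule A comes with the motion. I turn to the energies now. Numbers mean gas-phase electronic energy, counted from the first minimum. The walk crosses a saddle point 20.3 kcal/mol above the start for molecule A. Each barrier comes from one starting conformer only. I follow the path down the other side. The end of molecule A lies 5.2 kcal/mol above the start.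

I repeat the walk for molecule B and follow the oxygen O10. In the first minimum C9 of molecule B stands on the side of O10, and in the second minimum C12 does. In the first minimum C11-N8 of molecule B is 1.37 Å, at the transition state 1.45 Å, in the second minimum 1.38 Å. C7-C11 of molecule B turns as well on the way, and the group joined through N8-C12 of molecule B turns as well. Reading the energies the same way, I get a barrier of 13.2 kcal/mol for molecule B. The end of molecule B lies 1.4 kcal/mol above the start. The potential was fitted to ωB97M-V in def2-TZVPD. I now count what I hold. A single saddle point was located in each molecule, and others may exist. Which axis costs more to turn? The barrier of molecule A is 7.1 kcal/mol higher than that of molecule B. I set that gap beside the two drawings and read them once again. The molecules differ in more than the groups beside the axis.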